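The forecaster of this case saw the structures, the bonds that change, the level and the medium, and it saw no number of the calculation. The reactant, `[O:9]=[C:3]1[CH2:5][CH:7]=[C:6](Cl)[CH2:1]1`, is a five-membered ring with a ketone carbonyl group. Carbon C3 bears the oxygen O9 and is bonded to C1 and C5, while C6 bears the chlorine and is doubly bonded to C7. Two bonds break, C5-C3 and C1-C3, and the ring gives up C3 and O9 as carbon monoxide, `[C-]#[O+]`. What remains is the chlorinated diene `[CH2:5]=[CH:7][C:6](=[CH2:1])Cl`: C7-C6 drops to a single bond, while C5-C7 and C6-C1 rise to double bonds, and in the carbon monoxide C3-O9 rises to a triple bond.

The forecaster pictured one motion in which C3 would leave both of its ring neighbours. The forecaster reasoned that both breaking bonds were ordinary single bonds. It expected the electronic reorganization to be extensive, since the departing fragment would have to gather a lone pair on C3. The two methylene ends C1 and C5 would have to change their bonding as well. It expected the barrier to carry the cost of that reorganization. The forecaster judged that the chlorine would ease the barrier only slightly.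

The forecaster reasoned that the chlorine would break the symmetry of the two scissions. It supposed that partial radical or cationic character at C1 should draw some help from the chlorine on the neighbouring C6, but this is probably mistaken, since C6 is the middle carbon of that allyl unit, where the chlorine gives no help by resonance. The forecaster wrongly held that carbon C5, next to C7, should get no such help, when in fact radical or cationic character at C5 can spread by allylic resonance onto C6, which bears the chlorine. From its own premises, the forecaster expected C1-C3 to be stretched further than C5-C3 at the transition state. The forecaster assumed a mildly favourable overall change in free energy. It reasoned that the transition state would then sit about midway in the bond breaking.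

What follows is free energy (low modes after Grimme, 1 M) at ωB97M-V/def2-TZVP on geometries from B3LYP-D3(BJ)/def2-SVP in the gas phase wherever nothing else is named, with each barrier counted from the reactant at its lowest located minimum. The saddle point carries a single imaginary frequency of 499i cm-1, and the path runs in one stage. For the overall change, the calculation places a reaction energy of 10.9 kcal/mol in free energy (low modes after Grimme, 1 M) between the separate, relaxed molecules of the two sides at ωB97M-V/def2-TZVP//B3LYP-D3(BJ)/def2-SVP in the gas phase. At this level the calculation does not bear out the forecaster's assumption of a mildly favourable overall change. For the step itself it gives a 52.9 kcal/mol barrier in free energy (low modes after Grimme, 1 M) above the reactant at its lowest located minimum at ωB97M-V/def2-TZVP//B3LYP-D3(BJ)/def2-SVP in the gas phase. The blind forecast of 46.0 kcal/mol for the barrier in free energy (low modes after Grimme, 1 M) above the reactant at its lowest located minimum at ωB97M-V/def2-TZVP//B3LYP-D3(BJ)/def2-SVP in the gas phase lies 6.9 kcal/mol under the calculated value.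

The geometry comes next. The path opens with C5-C3 at 1.54 Å at the reactant end of the path and C1-C3 at 1.54 Å. The optimised saddle point has C5-C3 at 2.13 Å at the transition state. The forecast of 2.10 Å for C5-C3 is 0.03 Å shorter than the calculated value and counts as a hit. The second breaking bond appears there with C1-C3 at 2.12 Å. The forecast of 2.22 Å for C1-C3 is 0.10 Å longer than the calculated value and counts as a hit.

For the progress of the bonds, charges are IAO charges and bond orders are Wiberg bond orders in the IAO basis, at B3LYP-D3(BJ)/def2-SVP. The saddle point shows a bond order of 0.41 for C5-C3 at the transition state and a bond order of 0.41 for C1-C3. Around them the structure has a bond order of 1.43 for C5-C7, a bond order of 1.39 for C6-C1 and a bond order of 1.40 for C7-C6. The departing carbonyl unit has a bond order of 2.27 for C3-O9. Comparing the two scissions, at the transition state, C5-C3 and C1-C3 are about equally far along, and along the path C5-C3 and C1-C3 change together. The structure has a synchronicity of 0.99 at the transition state. Of the stretching of the two breaking bonds in the imaginary mode, C5-C3 makes up 50%. On average the two breaking bonds stand at 57% of their change in bond order at the transition state. The blind forecast that the transition state would be central holds: the transition state is central.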